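Which bonds change in this step, and how much does its barrier depend on the kind of calculation?

Start with the groups on and next to the reacting atoms, which you can read straight off the reaction as drawn: `CC[CH:9]=[N+:6]=[N-:5].C/[CH:1]=[CH:7]/C=O>>CC[C@@H:9]1[N:6]=[N:5][C@@H:1](C)[C@@H:7]1C=O`. The step drawn here, read from left to right, is a 1,3-dipolar cycloaddition of a diazo compound to an alkene.

Take the diazo compound, `CC[CH:9]=[N+:6]=[N-:5]`, atom by atom. C9 carries an ethyl group and one hydrogen, and a double bond joins it to N6. N6 stands in the middle of the chain and bears the formal plus charge. N5 stands at the end of the chain, bears the formal minus charge and carries no further group.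

The alkene, `C/[CH:1]=[CH:7]/C=O`, has its double bond between C1 and C7, and that double bond is drawn trans. C1 carries a methyl group and one hydrogen. C7 carries an aldehyde group and one hydrogen.

Now the changes between these atoms. Two bonds form, one at each end of the diazo chain. C9-C7 forms, joining the carbon with the ethyl group to the carbon with the aldehyde group. N5-C1 forms, joining the terminal nitrogen to the carbon with the methyl group. C9-N6 drops to a single bond, and C7-C1 drops to a single bond. N6-N5 is drawn double on both sides of the arrow.

What is new in the product is a five-membered ring, running C9, N6, N5, C1, C7, and it carries no formal charges. C9 now bears the ethyl group, C1 the methyl group and C7 the aldehyde group, each with one hydrogen, and all three carbons are drawn as stereocentres.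

Geometries from B3LYP-D3(BJ)/def2-SVP; on them electronic energies in the gas phase, barriers from the separated molecules. This step's barrier is 7.5 kcal/mol at B3LYP-D3(BJ)/def2-SVP and 10.5 kcal/mol at B3LYP-D3(BJ)/def2-TZVP: it moves by +3.0 kcal/mol. The class's own record, 633 steps computed alike: a median move of +2.9 kcal/mol, eight of ten from +2.1 kcal/mol to +4.3 kcal/mol: this step lies inside that span. A next step of this class computed alike: its barrier at B3LYP-D3(BJ)/def2-SVP plus the class's median, give or take 1.4 kcal/mol, is what to expect at B3LYP-D3(BJ)/def2-TZVP: it held in eight of ten or more of these steps. On this step itself 7.5 kcal/mol with the median added gives 10.4 kcal/mol, 0.1 kcal/mol from the 10.5 kcal/mol at B3LYP-D3(BJ)/def2-TZVP: within that allowance.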